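`C/[CH:2]=[CH:3]/[CH:7]=[CH2:6].O=C[CH:9]=[CH2:8]`

Six atoms make up the ring in which the bonds change at the saddle point: C2, C3, C7 and C6 of the diene `C=C/C=C/C`, and C9 and C8 of its partner `C=CC=O`. The labelled reaction is `C/[CH:2]=[CH:3]/[CH:7]=[CH2:6].O=C[CH:9]=[CH2:8]>>C[C@H:2]1[CH:3]=[CH:7][CH2:6][C@H:9](C=O)[CH2:8]1`.

What must happen within this ring? C6-C9 forms and C2-C8 forms, so the two ends of the diene are joined to the two alkene carbons of the aldehyde. C7-C3 rises to a double bond. C6-C7 drops to a single bond, C3-C2 drops to a single bond, and C9-C8 drops to a single bond. The product `C[C@H:2]1[CH:3]=[CH:7][CH2:6][C@H:9](C=O)[CH2:8]1` is a cyclohexene that carries the methyl group on C2 and the aldehyde group on C9. The saddle point treated here is the exo one, with the diene s-cis.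

Where do the geometries come from? The saddle point and the minima on both sides of it were optimised at B3LYP-D3(BJ)/def2-SVP in the gas phase; each further level is a single point on those structures. As for the convention, energies are given in electronic energy at B3LYP-D3(BJ)/def2-SVP in the gas phase, unless something else is named, and a barrier is counted from the separated molecules.

How high is the barrier at each level, and what does leaving the geometry's own level do to it? The shifts are taken before the barriers, in the order of the names of the levels.

What happens with the same basis set and the plain form of the same functional? In the calculation, going from B3LYP-D3(BJ)/def2-SVP to B3LYP/def2-SVP//B3LYP-D3(BJ)/def2-SVP, in electronic energy in the gas phase, raises the barrier, counted from the separated molecules, by 9.2 kcal/mol.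

What happens at the level that changes both functional and basis set? Here going from B3LYP-D3(BJ)/def2-SVP to PBE0-D3(BJ)/def2-TZVP//B3LYP-D3(BJ)/def2-SVP, in electronic energy in the gas phase, moves the barrier, counted from the separated molecules, by 0.7 kcal/mol, which counts as about the same.

And at the remaining level? For this one, going from B3LYP-D3(BJ)/def2-SVP to ωB97X-D/def2-SVP//B3LYP-D3(BJ)/def2-SVP, in electronic energy in the gas phase, raises the barrier, counted from the separated molecules, by 3.8 kcal/mol.

Which barriers stand behind these shifts? For this saddle point, the barrier in electronic energy above the separated molecules in the gas phase, always with the saddle point and the minima on both sides as optimised at B3LYP-D3(BJ)/def2-SVP, comes to 11.2 kcal/mol at B3LYP-D3(BJ)/def2-SVP, 20.3 kcal/mol at B3LYP/def2-SVP, 11.8 kcal/mol at PBE0-D3(BJ)/def2-TZVP and 15.0 kcal/mol at ωB97X-D/def2-SVP.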